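Which groups sit at the two ends of the reacting chain in `C=C/[CH:8]=[CH:4]\[CH:3]=[CH:1]/[CH2:5]c1ccc(C(F)(F)F)cc1>>C=C[CH2:8]/[CH:4]=[CH:3]\[CH:1]=[CH:5]\c1ccc(C(F)(F)F)cc1`? C5 is a methylene carbon: it bears H5, a second hydrogen and a benzene ring, and that ring carries a trifluoromethyl group para to C5. At the other end of the chain, C8 bears one hydrogen and an unlabelled vinyl group.

As drawn, from left to right, this step is a [1,5]-sigmatropic hydrogen shift.

What lies between C5 and C8? C5 is joined to C1 by a single bond, C1 to C3 by a double bond, C3 to C4 by a single bond, and C4 to C8 by a double bond. C1, C3 and C4 each bear one hydrogen. With the vinyl group on C8, the reactant `C=C/[CH:8]=[CH:4]\[CH:3]=[CH:1]/[CH2:5]c1ccc(C(F)(F)F)cc1` is a row of three conjugated carbon-carbon double bonds, capped at one end by the benzylic methylene C5. Both labelled double bonds are drawn cis.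

Which bonds change? The bond H5-C5 breaks and the bond H5-C8 forms, across the five-carbon stretch C5, C1, C3, C4, C8. C1-C3 and C4-C8 each drop to a single bond, while C5-C1 and C3-C4 each rise to a double bond. The vinyl group and the benzene ring keep their bonds as drawn.

What is new in the product `C=C[CH2:8]/[CH:4]=[CH:3]\[CH:1]=[CH:5]\c1ccc(C(F)(F)F)cc1`? C8 is now a methylene carbon bearing the former H5, a second hydrogen and the vinyl group. C5 bears one hydrogen and the benzene ring, and its new double bond to C1 is drawn trans, while the new double bond C3-C4 is drawn cis.

Both barriers are electronic energies in the gas phase, counted from the reactant at its lowest located minimum, on geometries from B3LYP-D3(BJ)/def2-SVP. From B3LYP/def2-SVP to B3LYP-D3(BJ)/def2-SVP this step's barrier goes from 38.8 kcal/mol to 35.9 kcal/mol: by -2.9 kcal/mol. That move has a median of -1.2 kcal/mol in its class (502 steps computed alike) and runs from -2.9 kcal/mol to +0.6 kcal/mol in eight of ten: this step lies at the lower edge of that span. What to allow for on a next step of this class computed alike: 1.8 kcal/mol around the barrier at B3LYP/def2-SVP with the class's median added, as in eight of ten or more of these steps. On this step itself 38.8 kcal/mol with the median added gives 37.6 kcal/mol, 1.7 kcal/mol from the 35.9 kcal/mol at B3LYP-D3(BJ)/def2-SVP: within that allowance.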